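You start where the forecaster started: with the drawn structures, the bonds that change, the level, the medium and the question asked, and with no number from the calculation in sight. So let us look at what was on the table: `C[S@:5](=[O:1])[S:6][CH2:7]c1cccc(C#N)c1>>C[S:5][OH:1].N#Cc1cccc([CH:7]=[S:6])c1`. Read the labels with me. O1 is double-bonded to S5, S5 also carries a methyl group and is bonded to S6, and S6 is bonded to C7. C7 holds H7 and an aryl ring with a cyano group in the meta position.

As drawn, from left to right, this step is a syn elimination of a thiosulfinate over five centres, giving a thiocarbonyl compound and a sulfenic acid.

What has to change? H7-O1 forms, while H7-C7 and S6-S5 break. C7-S6 gains double-bond character, and S5-O1 drops to a single bond. The reacting atoms O1, S5, S6, C7 and H7 make up a ring of five atoms at the transition state.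

How high should the barrier be? The forecaster reasoned that S6-S5 would be a weak bond to give up. It thought that the aryl ring would stabilise the new thiocarbonyl by conjugation, and that the cyano group would loosen H7. The forecaster argued that a bent hydrogen transfer in a five-atom ring would cost energy, and that a sulfinyl oxygen would be a weak base. The forecaster judged that these opposing effects would settle at one figure for the free-energy barrier. And the geometry? The forecaster assumed that the hydrogen transfer would be fairly symmetric, and it guessed a length for each bond to H7. The forecaster expected the step to be roughly level or mildly uphill in enthalpy and to gain entropy. It concluded that the transition state would be central.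

Now go to the saddle point, which the calculation locates with a single imaginary frequency of 1298i cm-1. What moves in that mode? H7-C7 makes up 51% of the stretching of the three forming and breaking bonds in the imaginary mode, and H7-O1 makes up 49% of the stretching of the three forming and breaking bonds in the imaginary mode. S6-S5 makes up 0% of the stretching of the three forming and breaking bonds in the imaginary mode.

Take the bond that H7 leaves. The optimised structures have H7-C7 measuring 1.10 Å at the reactant end of the path and then H7-C7 measuring 1.36 Å at the transition state. The forecast of 1.35 Å for H7-C7 was 0.01 Å too short, which counts as a hit.

Now look at the bond that H7 enters. Here the path ends with H7-O1 measuring 0.98 Å at the product end of the path, and the saddle point has H7-O1 measuring 1.24 Å at the transition state. The forecast of 1.25 Å for H7-O1 was 0.01 Å too long, which counts as a hit.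

In the third drawn bond you meet S6-S5 measuring 2.23 Å at the reactant end of the path and then S6-S5 measuring 2.54 Å at the transition state.

How far has each bond come? Charges are IAO charges and bond orders are Wiberg bond orders in the IAO basis, at B3LYP-D3(BJ)/def2-SVP. At the saddle point the calculation has a bond order of 0.44 for H7-O1 at the transition state, a bond order of 0.44 for H7-C7 and a bond order of 0.45 for S6-S5. The two bonds whose order shifts without breaking stand at a bond order of 1.31 for C7-S6 and a bond order of 1.11 for S5-O1. H7-C7 and H7-O1 are about equally far along at the transition state, and along the path H7-C7 and H7-O1 change together. What about the charges in the ring? Oxygen shows -0.80 e on O1 at the reactant end of the path and then -0.65 e on O1 at the transition state. The sulfur bearing it shows 0.96 e on S5 at the reactant end of the path and then 0.72 e on S5 at the transition state.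

Now put the bonds on one scale. H7-C7 has covered 55% of the way to its product bond order, H7-O1 has covered 52% of the way to its product bond order, and S6-S5 has covered 48% of the way to its product bond order. The three forming and breaking bonds have made 52% of their change in bond order on average. The blind forecast that the transition state would be central holds: the transition state is central. The path runs in one stage.

That leaves the energies. The level is ωB97M-V/def2-TZVP//B3LYP-D3(BJ)/def2-SVP in the gas phase and the energies are given in free energy (low modes after Grimme, 1 atm), unless something else is named; a barrier is counted from the reactant at its lowest located minimum. For the whole step the calculation gives a reaction energy in free energy (low modes after Grimme, 1 atm) between the separate, relaxed molecules of the two sides at ωB97M-V/def2-TZVP//B3LYP-D3(BJ)/def2-SVP in the gas phase that comes to 4.3 kcal/mol.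

What happens if you surround the molecule with a continuum? Going from the gas phase to the SMD (solvation model based on density) continuum model of acetonitrile at B3LYP-D3(BJ)/def2-SVP, in electronic energy, moves the barrier, counted from the reactant at its lowest located minimum, by 0.1 kcal/mol, which counts as about the same. Going from the gas phase to the SMD (solvation model based on density) continuum model of toluene at B3LYP-D3(BJ)/def2-SVP, in electronic energy, moves the barrier, counted from the reactant at its lowest located minimum, by 0.4 kcal/mol, which counts as about the same.

So how high is the climb? On the geometries optimised at B3LYP-D3(BJ)/def2-SVP, the saddle point's and those of the minima on both sides, the barrier in free energy (low modes after Grimme, 1 atm) above the reactant at its lowest located minimum in the gas phase comes to 11.3 kcal/mol at B3LYP-D3(BJ)/def2-SVP, 15.3 kcal/mol at M06-2X/6-311+G(d,p), 19.2 kcal/mol at M06-2X/def2-TZVP, 14.5 kcal/mol at ωB97X-D/def2-SVP and 21.3 kcal/mol at ωB97M-V/def2-TZVP. The blind forecast of 27.0 kcal/mol for the barrier in free energy (low modes after Grimme, 1 atm) above the reactant at its lowest located minimum at ωB97M-V/def2-TZVP//B3LYP-D3(BJ)/def2-SVP in the gas phase was 5.7 kcal/mol too high.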